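On seeing the two structures, the forecaster thought of a dipole meeting a plain alkene, and we can follow that thought on the board. Before we do, let us fix the names: partner A is `[CH2:5]=[N+:9](C)[N-:1]C(C)=O`, which bears N1, C5 and N9, and partner B is `C=CC[CH:8]=[CH2:7]`, which bears C7 and C8. As drawn, N1 carries the formal negative charge and the acetyl group, N9 carries the formal positive charge and a methyl group, and C5 is the methylene end doubly bonded to N9. In partner B the reacting alkene is the pair C7 and C8, where C7 is the terminal methylene and C8 bears the allyl chain. The product is a five-membered ring with two adjacent nitrogens, drawn as `C=CC[C@@H]1CCN(C)N1C(C)=O`.

Now the reasoning from the structures alone. The forecaster reasoned that the acetyl group shares the lone pair of N1 with its carbonyl, so that this end should be a weak nucleophile. It reasoned that C5, attached to the positively charged nitrogen, should be a good electrophile. The alkene was thought to be unactivated, and the forecaster expected its terminal carbon to reach for C5 readily. The contact between the substituted alkene carbon and the acylated nitrogen should, in the forecaster's view, be the longer of the two at the saddle point. The forecaster judged the two partners to be electronically unmatched, so it expected a barrier of the kind that goes with a plain alkene. Finally, the forecaster pictured both new contacts as still long and the pi systems as only partly rehybridised, so the transition state should sit on the early side.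

Let us go to the optimised saddle point, which is the exo one, and start with geometry. For the carbon-carbon contact the calculation finds a C5-C7 distance of 2.21 Å at the transition state. The forecast of 2.15 Å for C5-C7 came out 0.06 Å too short, which counts as a hit. At the other end of the dipole, the structure has an N1-C8 distance of 2.36 Å. On this second contact, the forecast of 2.40 Å for N1-C8 came out 0.04 Å too long, which counts as a hit. For scale, we can write beside them what these contacts become once the ring is closed: a C5-C7 distance of 1.54 Å at the product end of the path and an N1-C8 distance of 1.48 Å. The vibration that carries the system over the saddle point appears as a single imaginary frequency of 308i cm-1.

How far have the bonds come? We need a convention here: bond orders are Wiberg bond orders in the IAO basis and charges are IAO charges, at B3LYP-D3(BJ)/def2-SVP. With that in hand, C5-C7 has made 35% of its change in bond order at the transition state, and N1-C8 has made 25% of its change in bond order. The two pi bonds that are being used up show a bond order of 1.41 for C5-N9 and a bond order of 1.59 for C7-C8. We can also write down that on average the two forming bonds stand at 30% of their change in bond order. As to where the saddle point lies on the path, the blind forecast that the transition state would be early holds: this is an early transition state.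

That leaves the energies, and again a convention goes on the board: what follows is electronic energy at ωB97M-V/def2-TZVP on geometries from B3LYP-D3(BJ)/def2-SVP in the gas phase wherever nothing else is named, with each barrier counted from the complex of the two partners. What does it cost to bend each molecule into its shape at the saddle point? Here the electronic distortion energy of partner A at B3LYP-D3(BJ)/def2-SVP in the gas phase, 13.6 kcal/mol, is larger than that of partner B, 6.5 kcal/mol. Against that cost stands an electronic interaction energy of -14.6 kcal/mol between the two distorted partners at the transition state at B3LYP-D3(BJ)/def2-SVP in the gas phase. The ring closure itself comes with a -45.5 kcal/mol reaction energy in electronic energy between the minima at the two ends of the path at ωB97M-V/def2-TZVP//B3LYP-D3(BJ)/def2-SVP in the gas phase. And the height of the saddle point, the quantity we have been heading for, is a barrier in electronic energy above the complex of the two partners at ωB97M-V/def2-TZVP//B3LYP-D3(BJ)/def2-SVP in the gas phase that comes to 11.0 kcal/mol. The blind forecast of 17.0 kcal/mol for the barrier in electronic energy above the complex of the two partners at ωB97M-V/def2-TZVP//B3LYP-D3(BJ)/def2-SVP in the gas phase came out 6.0 kcal/mol too high.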